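In `[CH:5]#[N+:2][NH-:7].O=C(C(F)(F)F)[CH:3]=[CH2:4]>>O=C(C(F)(F)F)[C@H:3]1[NH:7][N:2]=[CH:5][CH2:4]1` two bonds have to be made, C5-C4 and N7-C3, and no bond has to break outright. What gives way is bond order: C5-N2 drops from a triple to a double bond, and C4-C3 drops to a single bond. N2-N7 is drawn as a single bond on both sides of the arrow, so the drawing alone says nothing about it.

Now the two partners, as a synthetic chemist reads them. `[CH:5]#[N+:2][NH-:7]` is a chain of three heavy atoms: C5 carries one hydrogen and its triple bond to N2, N2 carries the formal positive charge, and N7 carries one hydrogen and the formal negative charge. The two ends of that chain are C5 and N7, and those are the atoms that take on new partners. `[CH2:4]=[CH:3]C(=O)C(F)(F)F` brings the alkene end: C4 is the terminal methylene, and C3 is the vinyl carbon joined to the ketone carbonyl, whose other side holds the trifluoromethyl group. The ketone and the trifluoromethyl group take part in no bond change as drawn.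

The drawn product tells how the ends meet: C5 goes onto the methylene carbon C4, and N7 goes onto C3, the carbon bearing the ketone. That gives `O=C([C@@H:3]1[CH2:4][CH:5]=[N:2][NH:7]1)C(F)(F)F`, a five-membered ring running C3, N7, N2, C5, C4 and back to C3. Both formal charges are gone. N7 keeps its hydrogen and has single bonds to N2 and C3. C4 starts with a double bond to C3 and ends as a ring methylene with single bonds to C3 and C5. C3 keeps one hydrogen and becomes a stereocentre.

At the transition state the reacting atoms form a ring of five atoms, and the ketone carbonyl is s-cis to the reacting C4-C3 double bond. How high is the barrier to reach it?

Each number in a solvent rests on single points at the gas-phase geometries, in electronic energy at B3LYP-D3(BJ)/def2-SVP, and is set against the gas phase; the barrier is counted from the complex of the two partners; up to 0.5 kcal/mol counts as about the same.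

For this ring closure the calculation finds a barrier of 2.8 kcal/mol in the gas phase.

For acetonitrile, the conductor-like model lowers the barrier by 0.7 kcal/mol; SMD lowers it by 0.7 kcal/mol.

For toluene, the conductor-like model lowers the barrier by 0.4 kcal/mol; SMD lowers it by 0.3 kcal/mol: both count as about the same as in the gas phase.

In the conductor-like model the barrier comes out about the same in acetonitrile and in toluene: 0.3 kcal/mol apart.

The charges are IAO charges.

The labelled atoms are C5, N2 and N7 of the three-atom chain and C3 and C4 of the alkene end; at them C5-C4 and N7-C3 form, C5-N2 drops from a triple to a double bond, C4-C3 drops to a single bond, and N2-N7 is drawn single on both sides.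

At the transition state the labelled atoms bear 0.13 e less charge, signs aside, than at the reactant end of the path.

In every 100 steps computed alike whose labelled atoms bear over 0.10 e less charge, signs aside, at the transition state, acetonitrile in the conductor-like model lowers the barrier in 31, raises it in 34 and leaves it about the same in 35: this step belongs to the 31 with the lower barrier; in SMD acetonitrile lowers this step's barrier.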